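`[NH:3]=[NH:5].c1csc([C:4]#[CH:8])c1`

Two bonds form, H3-C8 and H5-C4, and two break, H3-N3 and N5-H5, all in the same step: each of the two hydrogens goes from a nitrogen to a carbon. N3-N5 is drawn double in the reactant and triple in the product, and C8-C4 is drawn triple in the reactant and double in the product. Whole thing as drawn: `[NH:3]=[NH:5].c1csc([C:4]#[CH:8])c1>>c1csc([CH:4]=[CH2:8])c1.[N:3]#[N:5]`.

Now the molecules, one at a time. The one giving up its hydrogens is diimide, `[NH:3]=[NH:5]`. Nothing to it but N3 and N5, joined to each other, each carrying one hydrogen and no other group.

The partner is `C#Cc1cccs1`, a thiophene with an ethynyl group. The ring has five atoms, four carbons and a sulfur. With labels it is `c1csc([C:4]#[CH:8])c1`. C4 is the inner ethynyl carbon, and its neighbours are C8 and the ring carbon next to sulfur. C8 is the outer end and carries one hydrogen of its own, which takes no part in the change. The other three ring carbons each carry a hydrogen, and the ring has no further substituent.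

Where everything ends up: the main product is `C=Cc1cccs1`, labelled `c1csc([CH:4]=[CH2:8])c1`. The thiophene ring stays on C4, attached through the same ring carbon next to sulfur, and C4 now also holds the former H5. C8 is a methylene end, with the former H3 beside the hydrogen it had from the start. So C4 and C8 make up a vinyl group on the ring. The ring itself is drawn the same on both sides. The second product is `[N:3]#[N:5]`, dinitrogen: N3 and N5 with no hydrogen left on either.

As drawn, this reaction is a diimide reduction of an alkyne; a card of that class is counted over 43 such reactions that we have computed ourselves, each with a path that joins its two ends; all of them pair diimide in its cis form with ethyne or another terminal alkyne. The level is ωB97M-V/def2-TZVP//B3LYP-D3(BJ)/def2-SVP in the gas phase, the energies are electronic, and a barrier counts from the separated molecules. The card's median barrier is 3.4 kcal/mol, and eight of ten of its barriers lie between 2.1 kcal/mol and 3.9 kcal/mol. With each member left out in turn, the median of the others misses its barrier by 0.6 kcal/mol on the mean and comes within two kcal/mol for 95% of them. Left out in its turn, this reaction is given 3.4 kcal/mol. The barrier from the calculation itself is 2.5 kcal/mol. Among the card's barriers this one lies inside the span that holds eight of ten. The estimate is 0.9 kcal/mol too high; this miss is about as large as the card's mean error, 0.6 kcal/mol. At the saddle point, for H3-C8 the card's middle eight tenths run from 1.67 Å to 1.75 Å, the card's estimate is 1.72 Å, the calculated length 1.73 Å; for H5-C4 the card's middle eight tenths run from 1.72 Å to 1.78 Å, the card's estimate is 1.75 Å, the calculated length 1.76 Å; for H3-N3 the card's middle eight tenths run from 1.11 Å to 1.13 Å, the card's estimate is 1.11 Å, the calculated length 1.11 Å; for N5-H5 the card's middle eight tenths run from 1.10 Å to 1.11 Å, the card's estimate is 1.11 Å, the calculated length 1.10 Å. By how far its bonds have changed, this is an early transition state.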